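`CCC(=O)c1cccc[c:7]1[O:9]/[C:8](C)=[N:5]/C>>CCC(=O)c1cccc[c:7]1[N:5](C)[C:8](C)=[O:9]`

`C/[N:5]=[C:8](\C)[O:9][c:7]1ccccc1-c1ccoc1>>C[N:5]([C:8](C)=[O:9])[c:7]1ccccc1-c1ccoc1`

The two reactions shown share their class: either one, taken from left to right as drawn, is a Chapman rearrangement.

Same in the propanoyl member and the 3-furyl member: four labelled atoms in one chain, ring carbon C7, then O9, then C8, then N5, and the bonds among them change identically in both. Left-hand side of each: C7 belongs to a benzene ring and carries O9. O9 is bonded to C8, and C8 carries a methyl group and a double bond to N5, which bears a methyl group of its own. Right-hand side of each: N5 stands on the ring at C7, and C8 with its methyl group forms an acetyl unit on N5.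

Bond changes, once for both: C7-N5 forms and C7-O9 breaks. O9-C8 rises to a double bond, and C8-N5 drops to a single bond. So O9 ends up bonded to C8 alone, and N5 ends up with three carbon neighbours: C7, C8 and its methyl carbon.

Now the one changed group. It stands on the ring carbon next to C7, in that position on both sides. The propanoyl member has a propanoyl group there, attached through its carbonyl carbon. The 3-furyl member has a 3-furyl group there, a five-membered ring containing one oxygen, attached through a carbon that has no bond to that oxygen.

The reaction energies compared come from the single level B3LYP-D3(BJ)/def2-SVP, for the gas phase; one definition serves both members: right-hand side less left-hand side, taken between the reactant and the product, each at its lowest located minimum; lower means further towards the negative; at 1.0 kcal/mol or less apart, two reaction energies are too close to call; the same structures, optimised at B3LYP-D3(BJ)/def2-SVP, are used for both kinds of energy, and the harmonic frequencies come from that level; free energy is meant at 298.15 K, with each molecule as an ideal gas at 1 atm.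

In electronic energy the reaction energy of the propanoyl member is -19.5 kcal/mol and that of the 3-furyl member -21.8 kcal/mol; the difference comes to 2.3 kcal/mol, and the lower value belongs to the 3-furyl member.

In free energy, -18.3 kcal/mol is computed as the reaction energy of the propanoyl member, -20.0 kcal/mol as that of the 3-furyl member: the 3-furyl member is lower in reaction energy by 1.7 kcal/mol.

The difference, the 3-furyl member's reaction energy less the propanoyl member's, is itself a reaction energy: that of a formal exchange, the 3-furyl member's reaction run forwards and the propanoyl member's run backwards.

The propanoyl member's reaction energy shifts by +1.2 kcal/mol between electronic energy and free energy; the 3-furyl member's shifts by +1.8 kcal/mol; the difference between the two changes by 0.6 kcal/mol, from -2.3 kcal/mol to -1.7 kcal/mol.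

Within the class (178 counted pairs from 132 reactions), by size, reaction energies shift by 1.0 kcal/mol in the median and differences change by 0.5 kcal/mol; eight in ten differences change by no more than 0.9 kcal/mol; for the 67 pairs that can be ranked in electronic energy, the ranking in free energy is the same in 55, reversed in none and too close to call in 12; this pair was itself counted.

For a pair of the class that was not counted, the difference in electronic energy serves as the estimate in free energy, to within 0.9 kcal/mol eight times out of ten; of the 67 ranked pairs the ranking survives in 55; the 0.5 kcal/mol of a difference compares with 1.0 kcal/mol for a reaction energy on its own: at least double; agreement between the two settings is counted; the accuracy of the harmonic treatment is a separate matter.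

This pair's own difference changes by 0.6 kcal/mol between the two settings, within the rule's 0.9 kcal/mol; the 3-furyl member stays the lower member, in electronic energy and in free energy.

How often such an estimate holds was counted on some computed cases of the class; for further cases it may hold less often.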